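Question: for the closure of `[CH2:9]=[CH:5][N:1](C)C(C)=O` to the three-membered ring `CC(=O)[N@+:1]1(C)[CH-:5][CH2:9]1`, how high is the barrier, how long is N1-C9 at the transition state, and where on the path does that transition state lie?

The forecaster could see the two drawn structures, the list of changing bonds, the level and the medium; it saw no number of the calculation. The structures themselves say this. N1 carries an acetyl group, a methyl group and the vinyl group made of C5 and C9. In the product N1 is bonded to both carbons of that vinyl group, so a ring of three atoms has closed. The new bond is N1-C9. The bond C5-C9 drops to a single bond. N1 ends with a formal positive charge. C5 ends with a formal negative charge.

From this the forecaster reasoned that a product with separated charges should lie very high above the open molecule where no solvent surrounds it. It reasoned that the barrier would have to be higher still. The forecaster thought the acetyl group would draw the lone pair of nitrogen toward the carbonyl, so that the pair should be poorly available for attack on the terminal carbon. It expected that the conjugation of that lone pair with the vinyl group would be lost on closure, and that the small ring angles would cost energy as well. The forecaster judged that the negative carbon would receive no help from any substituent. Since the product should lie so high, the forecaster inferred that the transition state would look like the product, with the ring close to complete and the new bond stretched beyond an ordinary bond between carbon and nitrogen.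

Now the calculation, geometry first. The saddle point has the three reacting atoms in a ring, and along the path the bonds change in one stage. It shows an N1-C9 distance of 1.77 Å at the transition state, against an N1-C9 distance of 1.49 Å at the product end of the path. A note on terms: the bond orders are of Wiberg's kind, in the IAO basis and the charges are IAO charges, at B3LYP-D3(BJ)/def2-SVP. The calculation gives N1-C9 with a bond order of 0.56 at the transition state, C5-C9 with a bond order of 1.31 and N1-C5 with a bond order of 0.83. As a share of the whole change, N1-C9 has covered 61% of the way to its product bond order. For the charge on the attacked carbon the calculation gives C9 with a charge of -0.36 e at the reactant end of the path and C9 with a charge of -0.07 e at the transition state.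

The energies come next, under one convention: unless something else is named, an energy here is an electronic energy at M06-2X/def2-TZVP on geometries from B3LYP-D3(BJ)/def2-SVP in the gas phase, and a barrier is counted from the minimum at the reactant end of the path. For the closure the calculation gives a reaction energy of 74.5 kcal/mol in electronic energy between the minima at the two ends of the path at M06-2X/def2-TZVP//B3LYP-D3(BJ)/def2-SVP in the gas phase. For the climb to the saddle point it gives a barrier of 87.2 kcal/mol in electronic energy above the minimum at the reactant end of the path at M06-2X/def2-TZVP//B3LYP-D3(BJ)/def2-SVP in the gas phase. Across the three methods, the same saddle point gives a barrier in electronic energy above the minimum at the reactant end of the path in the gas phase of 89.2 kcal/mol at B3LYP-D3(BJ)/def2-SVP, 86.3 kcal/mol at ωB97M-V/def2-TZVP and 87.2 kcal/mol at M06-2X/def2-TZVP.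

The verdicts follow item by item. On the barrier: the blind forecast of 62.0 kcal/mol for the barrier in electronic energy above the minimum at the reactant end of the path at M06-2X/def2-TZVP//B3LYP-D3(BJ)/def2-SVP in the gas phase came out 25.2 kcal/mol too low. On the length of the new bond: the blind forecast of 1.95 Å for N1-C9 at the transition state came out 0.18 Å too long. On the place of the transition state along the path: the blind forecast that the transition state would be late holds: the transition state is late.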